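Study notes, nitrile sulfide step. The forecaster could see the structures, the bonds that change, the level and the medium, and it could see no number from the calculation. Start where it started, with the drawing: `O=C[C:2]#[N+:4][S-:8].C[C:5](c1cccnc1)=[CH2:6]>>C[C@:5]1(c2cccnc2)[C:2](C=O)=[N:4][S:8][CH2:6]1`. As drawn, from left to right, this step is a 1,3-dipolar cycloaddition of a nitrile sulfide to an alkene. Partner A is `O=C[C:2]#[N+:4][S-:8]`, which bears C2, N4 and S8, and partner B is `[CH2:6]=[C:5](C)c1cccnc1`, which bears C5 and C6.

Read the left side first. In partner A the chain runs from the formyl group through C2 to N4 and on to S8, with a positive charge drawn on N4 and a negative one on S8. In partner B the double bond joins C5 to C6. C5 carries a methyl group and the pyridyl ring, and C6 is a bare methylene end. On the right a five-membered ring has closed. The new bonds are C2-C5 and S8-C6. C5-C6 drops to a single bond. C2-N4 is drawn triple on the left and double on the right. C5 ends up bearing the methyl group, the pyridyl ring, C2 and C6.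

The forecaster reasoned that no bond breaks outright, and it expected an early transition state with both new bonds still long. It thought the methyl group and the ring on C5 would stand in the way of C2-C5, which would keep that bond stretched. The forecaster reasoned that sulfur is a large atom with a long equilibrium bond, and it expected S8-C6 to sit at a large distance as well. It expected S8-C6 to be the longer of the two new bonds at the transition state. For the barrier, the forecaster reasoned that the formyl group on C2 would make partner A a better acceptor, and it expected that to ease the addition. It thought the lost conjugation at C5 would add to the barrier, and it expected the two groups on that carbon to add to it as well.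

Now the calculation. The path runs in one stage. For the energies, note the convention: barriers are counted from the separated molecules; unless something else is named they are given in enthalpy, in the gas phase, at ωB97M-V/def2-TZVP//B3LYP-D3(BJ)/def2-SVP. Over the whole step the calculation has a reaction energy of -53.7 kcal/mol in enthalpy between the separate, relaxed molecules of the two sides at ωB97M-V/def2-TZVP//B3LYP-D3(BJ)/def2-SVP in the gas phase. Next, the climb. In the calculation, the barrier in enthalpy above the separated molecules in the gas phase, always with the saddle point and the minima on both sides as optimised at B3LYP-D3(BJ)/def2-SVP, comes to 6.1 kcal/mol at ωB97X-D/def2-SVP, 9.5 kcal/mol at ωB97X-D/def2-TZVP and 7.0 kcal/mol at ωB97M-V/def2-TZVP. The blind forecast of 12.0 kcal/mol for the barrier in enthalpy above the separated molecules at ωB97M-V/def2-TZVP//B3LYP-D3(BJ)/def2-SVP in the gas phase was 5.0 kcal/mol too high.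

On to the frontier orbitals of the two partners. Partner B has the HOMO of partner B at -6.5 eV at B3LYP-D3(BJ)/def2-SVP, and partner A has the LUMO of partner A at -3.1 eV at B3LYP-D3(BJ)/def2-SVP. The other pairing starts from the HOMO of partner A at -6.8 eV at B3LYP-D3(BJ)/def2-SVP and ends at the LUMO of partner B at -1.2 eV at B3LYP-D3(BJ)/def2-SVP. Comparing the two pairings, the gap from the HOMO of partner B to the LUMO of partner A at B3LYP-D3(BJ)/def2-SVP, 3.4 eV, is smaller than the gap from the HOMO of partner A to the LUMO of partner B at B3LYP-D3(BJ)/def2-SVP, 5.6 eV. Deforming the partners has its price: the electronic distortion energy of partner B at B3LYP-D3(BJ)/def2-SVP in the gas phase, 6.0 kcal/mol, is smaller than that of partner A, 15.1 kcal/mol. Set against this, the calculation has an electronic interaction energy of -19.7 kcal/mol between the two distorted partners at the transition state at B3LYP-D3(BJ)/def2-SVP in the gas phase.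

Then the geometry, one new bond at a time. The optimised transition state has a C2-C5 distance of 2.27 Å at the transition state. The forecast of 2.35 Å for C2-C5 was 0.08 Å too long, which counts as a hit. On the sulfur side the same structure has an S8-C6 distance of 2.72 Å. The forecast of 2.45 Å for S8-C6 was 0.27 Å too short. For scale, the path ends with a C2-C5 distance of 1.54 Å at the product end of the path and an S8-C6 distance of 1.85 Å.

Next, bond orders and what they mean here: by bond order is meant the Wiberg bond order in the IAO basis, by charge the IAO charge, at B3LYP-D3(BJ)/def2-SVP. For the two new bonds, the bond order of C2-C5 at the transition state, 0.26, and that of S8-C6, 0.26, are about the same. The two bonds already present in the partners come out with a bond order of 2.07 for C2-N4 at the transition state and a bond order of 1.58 for C5-C6. How far have the new bonds come? C2-C5 has made 28% of its change in bond order, and S8-C6 has made 27% of its change in bond order. On average the two forming bonds stand at 27% of their change in bond order, with a synchronicity of 0.99 at the transition state. The blind forecast that the transition state would be early holds: this is an early transition state.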